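The ring of atoms in which the bonds change has six members, and it lies in this reaction: `CO[C:5]([O:1][CH2:6][C:2](C1CC1)=[CH2:8])=[S:7]>>CO[C:5](=[O:1])[S:7][CH2:8][C:2](C1CC1)=[CH2:6]`.

The step drawn here, read from left to right, is a [3,3] rearrangement of an O-allylic thiono compound to the S-allylic thiolo compound, drawn as one step.

Which atoms make up that ring? On the reactant side they form an open chain that runs S7, C5, O1, C6, C2, C8, and its two ends, S7 and C8, are unbonded.

What is each molecule? The molecule on the left is the thiono compound: its allylic unit is held through oxygen, with C6 as the attached methylene and C8 as the terminal methylene. The molecule on the right is the thiolo compound: its allylic unit is held through sulfur, with C8 as the attached methylene and C6 as the terminal methylene.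

Which bonds are new on the product side, and which are gone? S7-C8 forms and O1-C6 is lost. Around C5, C5-O1 rises to a double bond and S7-C5 drops to a single bond. Around C2, C6-C2 rises to a double bond and C2-C8 drops to a single bond.

What else sits at the reacting atoms? C5 carries a methoxy group and C2 a cyclopropyl group.

Throughout this class one molecule becomes another; everything here is at B3LYP-D3(BJ)/def2-SVP in the gas phase, the geometries and harmonic frequencies too; both reaction energies are differences between the reactant and the product, each at its lowest located minimum, product side less reactant side; free energies are for ideal gases at 298.15 K, each species at 1 atm. A correction of -0.5 kcal/mol leads from this step's reaction energy of -15.1 kcal/mol in electronic energy to -15.6 kcal/mol in free energy. The correction splits into -0.6 kcal/mol from zero-point energy and thermal enthalpy and +0.1 kcal/mol from the entropy term. Across all classes, over 14,077 computed steps in which one molecule becomes another (none larger than 26 non-hydrogen atoms), the corrections centre on a median of 0.0 kcal/mol, with four in five between -1.7 kcal/mol and +2.8 kcal/mol; a step of an unknown class can go by its electronic reaction energy alone, give or take 2.8 kcal/mol. For the 344 steps counted in this class alone the correction has a median of -1.0 kcal/mol and spans -1.8 kcal/mol to -0.2 kcal/mol in four cases of five; this step lies inside that range. The finer rule puts the reaction energy in free energy of a further step of the class at its electronic reaction energy less 1.0 kcal/mol, margin 0.8 kcal/mol, as far as that range reaches from the median; a margin here is on the correction alone, not on the reaction energy's own accuracy. Here the rule by the count of molecules leaves -15.1 kcal/mol as it stands, and the calculation gives -15.6 kcal/mol: a gap of 0.5 kcal/mol, inside that rule's margin of 2.8 kcal/mol. With the class's median instead, -15.1 kcal/mol less 1.0 kcal/mol makes -16.1 kcal/mol, 0.5 kcal/mol away from the computed -15.6 kcal/mol, inside the class's margin of 0.8 kcal/mol; of the two rules neither lands nearer.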